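Which groups sit on the reacting atoms? The drawing answers that: `CC(=O)N(C)[c:9]1[n:2][n:7][cH:4][n:5][n:6]1.CO/[CH:3]=[CH:8]/C=O>>CO[C@@H:3]1[C@@H:4]2[N:7]=[N:2][C@@:9](N(C)C(C)=O)([N:6]=[N:5]2)[C@H:8]1C=O`. The first molecule is a six-membered ring of two carbon atoms and four nitrogen atoms, the nitrogens in two adjacent pairs. C9 carries an amide nitrogen, which bears a methyl group and an acetyl group. C4, across the ring, carries one hydrogen. N2 and N6 are the ring neighbours of C9, and N7 and N5 those of C4. In the second molecule a double bond joins C3 and C8. C3 carries a methoxy group and C8 a formyl group, drawn on opposite sides of that double bond.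

Which bonds must change? The product joins C9 to C8 and C4 to C3, so two bonds form, C9-C8 and C4-C3. C8-C3 drops to a single bond, and both N2-N7 and N6-N5 rise to double bonds. C9 and C4 are then linked by three bridges of two atoms each: N2-N7, N6-N5 and C8-C3. The formyl group stands on the carbon next to C9, and the methoxy group on the carbon next to C4.

The step drawn here, read from left to right, is a Diels-Alder reaction of an azine with an alkene or allene.

Where was the saddle point found? It and the minima on both sides were optimised at B3LYP-D3(BJ)/def2-SVP. The formyl group has the s-trans shape there, its oxygen on the side of its bond to C8 away from the double bond C8-C3. Four further levels are single points on those geometries: B3LYP-D3(BJ)/6-31G(d), B3LYP-D3(BJ)/def2-TZVP, M06-2X/6-31G(d) and M06-2X/def2-TZVP. What does each of them do to the barrier? How high is the barrier at each? And what becomes of the reaction energy?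

Energies are given in electronic energy at B3LYP-D3(BJ)/def2-SVP in the gas phase and a barrier is counted from the separated molecules, unless something else is named.

What does the first of the single points do? From B3LYP-D3(BJ)/def2-SVP to B3LYP-D3(BJ)/6-31G(d)//B3LYP-D3(BJ)/def2-SVP the barrier, counted from the separated molecules, moves by 0.8 kcal/mol: the two values count as about the same; both barriers are in electronic energy in the gas phase.

And the second? From B3LYP-D3(BJ)/def2-SVP to B3LYP-D3(BJ)/def2-TZVP//B3LYP-D3(BJ)/def2-SVP the barrier, counted from the separated molecules, rises by 5.8 kcal/mol; both barriers are in electronic energy in the gas phase.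

And the third? From B3LYP-D3(BJ)/def2-SVP to M06-2X/6-31G(d)//B3LYP-D3(BJ)/def2-SVP the barrier, counted from the separated molecules, falls by 1.4 kcal/mol; both barriers are in electronic energy in the gas phase.

And the fourth? From B3LYP-D3(BJ)/def2-SVP to M06-2X/def2-TZVP//B3LYP-D3(BJ)/def2-SVP the barrier, counted from the separated molecules, rises by 4.0 kcal/mol; both barriers are in electronic energy in the gas phase.

How high is the barrier itself, level by level? On the geometries optimised at B3LYP-D3(BJ)/def2-SVP, the saddle point's and those of the minima on both sides, the barrier in electronic energy above the separated molecules in the gas phase comes to 16.2 kcal/mol at B3LYP-D3(BJ)/def2-SVP, 15.4 kcal/mol at B3LYP-D3(BJ)/6-31G(d), 22.0 kcal/mol at B3LYP-D3(BJ)/def2-TZVP, 14.8 kcal/mol at M06-2X/6-31G(d) and 20.2 kcal/mol at M06-2X/def2-TZVP.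

What lies between the two sides of the step, taken in the same order of levels? The calculation gives a -4.1 kcal/mol reaction energy at B3LYP-D3(BJ)/def2-SVP in the gas phase, in electronic energy, between the separate, relaxed molecules of the two sides. Next comes a -6.0 kcal/mol reaction energy at B3LYP-D3(BJ)/6-31G(d)//B3LYP-D3(BJ)/def2-SVP in the gas phase, in electronic energy, between the separate, relaxed molecules of the two sides. The third value is a 1.1 kcal/mol reaction energy at B3LYP-D3(BJ)/def2-TZVP//B3LYP-D3(BJ)/def2-SVP in the gas phase, in electronic energy, between the separate, relaxed molecules of the two sides. Then comes a -12.5 kcal/mol reaction energy at M06-2X/6-31G(d)//B3LYP-D3(BJ)/def2-SVP in the gas phase, in electronic energy, between the separate, relaxed molecules of the two sides. The last value is a -6.8 kcal/mol reaction energy at M06-2X/def2-TZVP//B3LYP-D3(BJ)/def2-SVP in the gas phase, in electronic energy, between the separate, relaxed molecules of the two sides.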